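What sits on the reacting atoms of `CC(=O)OCc1cccc(-[n:9]2[n:6][c:2](C)[o:1][c:5]2=O)c1>>CC(=O)OCc1cccc([N-:9][N+:6]#[C:2]C)c1.O=[C:5]=[O:1]`? C2 carries a methyl group. C5 carries an exocyclic carbonyl oxygen. N9 carries a benzene ring. N6 and O1 are ring atoms bonded to their two ring neighbours and to nothing else.

What else does the benzene ring bear? It has one further substituent, meta to the bond to N9: a methylene group joined to the oxygen of an acetate ester. This side chain has no labelled atom, and it is drawn the same on both sides of the arrow.

How is the ring built? The ring of `CC(=O)OCc1cccc(-[n:9]2[n:6][c:2](C)[o:1][c:5]2=O)c1` has five members. Going round from N9, the atoms are N6, C2, O1 and C5, and C5 closes back onto N9. C2 therefore stands between N6 and O1, and C5 stands between O1 and N9. O1 is bonded to both ring carbons. C5 is bonded to three heteroatoms: O1, N9 and the exocyclic oxygen.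

The step drawn here, read from left to right, is a loss of carbon dioxide from a 1,3,4-oxadiazol-2(3H)-one to a nitrile imine.

Which bonds break? Two do: C2-O1 and N9-C5. Both are ring bonds, and cutting both divides the ring into two fragments. No new bond joins atoms that were apart in the reactant.

What does the smaller fragment become? C5, O1 and the exocyclic oxygen leave as `O=[C:5]=[O:1]`. C5-O1 rises to a double bond, and C5 now stands between two doubly bonded oxygens.

What does the larger fragment become? It is the open chain `CC(=O)OCc1cccc([N-:9][N+:6]#[C:2]C)c1`. The methyl group stays on C2, and C2 stays attached to N6. This product draws C2-N6 as a triple bond. N9 remains attached to N6 and keeps its benzene ring. The formal charges are drawn as plus on N6 and minus on N9.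

What is the balance of the drawn step? One molecule stands on the left and two stand on the right. Each substituent named above sits on the same atom on both sides of the arrow.

At B3LYP-D3(BJ)/def2-SVP in the gas phase: electronic energies, counted from the minimum at the reactant end of the path; a bond's progress is the share made of its change in Wiberg bond order between the path's two ends. The step has a barrier of 53.3 kcal/mol and a reaction energy of +37.9 kcal/mol. The saddle point in numbers: C2-O1 2.32 Å (bond order 0.14) and N9-C5 1.75 Å (bond order 0.54).

There the two breaking bonds have come 70% of their way on the mean; in its class, 44 steps computed alike, the median is 70% and eight of ten lie between 68% and 70%: this step lies at the upper edge of that span, within a point of its end. These steps split at their median reaction energy, +37.1 kcal/mol: the less uphill half has its saddle points at a median of 70%, the other half at 70%: within a point of each other: in this class the two halves do not part; this step is of the more uphill half. Its class beside two others computed alike, in the order of their median reaction energies; each gives that median and the median of how far the bonds have come at the saddle points: 57 steps of the kind a 1,3-dipolar cycloaddition of an azomethine imine to an alkyne: -58.7 kcal/mol, 24%; 148 steps of the kind a transfer of two hydrogens from an amine borane to a carbonyl group: -16.1 kcal/mol, 38%; this step's own class, 44 steps: +37.1 kcal/mol, 70%. Of every 100 steps of this step's class 98 have the bond in C2-O1's place further along at the saddle point, 0 the one in N9-C5's place, and in 2 the two are level or no call can be made; in this step C2-O1 is the further along. Within 2 points of the median of this step's class: there lie eight of ten or more of its steps, and so much a next step of the class has to allow for.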